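`C[CH:8]=[O:1].C[CH:2](O)[NH2:7]`

Six atoms make up the ring in which the bonds change at the saddle point: C2, H2, C8, O1, H7 and N7. Two molecules supply them. The aldehyde `C[CH:8]=[O:1]` brings the carbonyl pair C8 and O1. The amino alcohol `C[CH:2](O)[NH2:7]` brings C2 with its hydrogen H2 and the neighbouring N7 with its hydrogen H7.

The drawn structures fix what has to happen. H2 leaves C2 and goes to the carbonyl carbon: C2-H2 breaks and H2-C8 forms. H7 leaves N7 and goes to the carbonyl oxygen: N7-H7 breaks and H7-O1 forms. Having given up one hydrogen each, C2 and N7 share a further bond, so C2-N7 rises to a double bond. Having received one hydrogen each, C8 and O1 keep one bond between them, so C8-O1 drops to a single bond. The products are `[H]/N=C(/C)O` and `CCO`. On each side of the equation stand two molecules, and two hydrogens have changed owner.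

The saddle point and the minima on both sides were optimised at B3LYP-D3(BJ)/def2-SVP in the gas phase. Every other level enters as a single point on those geometries. How high is the barrier of this double hydrogen transfer, and how much does the number move when the level is changed? What happens to the reaction energy under the same changes?

A convention is needed before any energy is named: energies are given in electronic energy at B3LYP-D3(BJ)/def2-SVP in the gas phase, unless something else is named, and a barrier is counted from the separated molecules.

The shifts come before the barriers themselves, with the related level taken ahead of the two with the other basis set. Set against B3LYP-D3(BJ)/def2-SVP, B3LYP/def2-SVP//B3LYP-D3(BJ)/def2-SVP raises the barrier, counted from the separated molecules, by 4.9 kcal/mol, both in electronic energy in the gas phase. The next level in the series gives its own displacement: set against B3LYP-D3(BJ)/def2-SVP, M06-2X/def2-TZVP//B3LYP-D3(BJ)/def2-SVP raises the barrier, counted from the separated molecules, by 9.4 kcal/mol, both in electronic energy in the gas phase. For the remaining level, set against B3LYP-D3(BJ)/def2-SVP, ωB97M-V/def2-TZVP//B3LYP-D3(BJ)/def2-SVP raises the barrier, counted from the separated molecules, by 10.3 kcal/mol, both in electronic energy in the gas phase.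

With the displacements in hand, the absolute values can be placed in the same order. According to the calculation, the barrier in electronic energy above the separated molecules in the gas phase, always with the saddle point and the minima on both sides as optimised at B3LYP-D3(BJ)/def2-SVP, comes to 24.7 kcal/mol at B3LYP-D3(BJ)/def2-SVP, 29.6 kcal/mol at B3LYP/def2-SVP, 34.1 kcal/mol at M06-2X/def2-TZVP and 34.9 kcal/mol at ωB97M-V/def2-TZVP.

The reaction energy compares the two pairs of molecules. The calculation gives a reaction energy in electronic energy between the separate, relaxed molecules of the two sides at B3LYP-D3(BJ)/def2-SVP in the gas phase that comes to -1.4 kcal/mol. Beside it stands a reaction energy in electronic energy between the separate, relaxed molecules of the two sides at B3LYP/def2-SVP//B3LYP-D3(BJ)/def2-SVP in the gas phase that comes to -1.7 kcal/mol. The third level yields a reaction energy in electronic energy between the separate, relaxed molecules of the two sides at M06-2X/def2-TZVP//B3LYP-D3(BJ)/def2-SVP in the gas phase that comes to -2.9 kcal/mol. The series closes with a reaction energy in electronic energy between the separate, relaxed molecules of the two sides at ωB97M-V/def2-TZVP//B3LYP-D3(BJ)/def2-SVP in the gas phase that comes to -1.8 kcal/mol.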